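In `CC(C)/[N:7]=[CH:3]/[CH:1]=[CH:9]\[O:8][SiH:2](C)C>>CC(C)[N:7](/[CH:3]=[CH:1]\[CH:9]=[O:8])[SiH:2](C)C`, N7-Si2 forms and O8-Si2 breaks. As drawn, from left to right, this step is a 1,5-shift of a silyl group from oxygen to nitrogen.

Reactant and product are neutral isomers, and neither holds a ring as drawn. The reactant is an open chain with five heavy atoms between the two ends of the shift: N7, C3, C1, C9 and O8. N7 is an imine nitrogen, double-bonded to C3 and carrying an isopropyl group; as drawn, it has no bond to silicon. C3, C1 and C9 each bear one hydrogen. C3 is joined by a single bond to C1, and C1 is double-bonded to C9. C9 carries O8, so the oxygen end of the molecule is a silyl enol ether. Across the C1-C9 double bond, C3 and O8 are drawn cis. Si2 bears one hydrogen and two methyl groups, and these three substituents stay on silicon on both sides of the arrow.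

Along the chain, the remaining changes alternate. C3-C1 rises to a double bond and C9-O8 rises to a double bond, while N7-C3 drops to a single bond and C1-C9 drops to a single bond. No bond to hydrogen changes, and the isopropyl group keeps its bond to N7.

New in the product are the N7-Si2 bond, the C3-C1 double bond and the aldehyde carbonyl C9-O8. N7 now bears the silyl group, the isopropyl group and C3, each through a single bond, and O8 is bonded to C9 alone. Across the C3-C1 double bond, N7 and C9 are drawn cis.

Both barriers count from the reactant at its lowest located minimum, at B3LYP-D3(BJ)/def2-SVP, with geometries and harmonic frequencies of that level, as an ideal gas at 298.15 K and 1 atm; in this class one molecule passes through the saddle point. From electronic to Gibbs free energy a barrier adds three changes: zero-point energy, thermal enthalpy, and entropy times minus the temperature. The barrier goes from 3.0 kcal/mol in electronic energy to 7.6 kcal/mol in free energy: by +4.6 kcal/mol. The entropy term alone comes to +4.6 kcal/mol: a single molecule keeps its translation and nearly all its rotation on the way to the saddle point. Over 46 counted reactions of the class: a median of +2.3 kcal/mol, +1.7 kcal/mol to +3.6 kcal/mol for four in five; here it lies over that range. Among these reactions a correction of +2.3 kcal/mol brought the electronic barrier to the one in free energy, within a margin of 1.3 kcal/mol, in at least four cases in five. Here: 5.3 kcal/mol by the sum, 7.6 kcal/mol by the calculation: 2.3 kcal/mol apart, outside the margin.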